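Reading the groups off `COC(=O)[C@@:7]12[C@@H](C)[C@H](Cl)[C@@H:2]([CH:9]=[CH:6]1)[O:8][C:5]2=O>>COC(=O)[C:7]1=[CH:6][CH:9]=[CH:2][C@@H](Cl)[C@@H]1C.O=[C:5]=[O:8]`: C7 carries the methyl ester group, and its neighbours are C6, the carbonyl carbon C5 and a ring carbon with a methyl group. C2 carries one hydrogen, and its neighbours are O8, C9 and a ring carbon with a chlorine. Those two substituted ring carbons are bonded to each other, the chlorine-bearing one to C2 and the methyl-bearing one to C7. Three links run between C7 and C2. One goes through those two substituted carbons. Another is C6 and C9, joined by the one carbon-carbon double bond of the reactant. The third is C5 and O8, a ring ester link in which C5 has its own carbonyl oxygen. In this step two bonds break, C7-C5 and C2-O8, and that third link leaves as carbon dioxide, with O8-C5 rising to a double bond. In the same step C7-C6 and C9-C2 each rise to a double bond, and C6-C9 drops to a single bond. The carbon ring that remains has six atoms and now holds two conjugated double bonds.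

A card (a summary in numbers, counted over reactions of one class) of this reaction's class rests on 42 reactions that we have computed ourselves; each is, as drawn, a retro-Diels-Alder loss of carbon dioxide from the bicyclic adduct of a 2-pyrone and an alkene; they all start from the adduct of a 2-pyrone and an (E)-1,2-disubstituted alkene. All energies here are electronic, at ωB97M-V/def2-TZVP//B3LYP-D3(BJ)/def2-SVP in the gas phase, and a barrier is measured from the minimum at the reactant end of the path. On the card the middle eight tenths of the barriers run from 35.5 kcal/mol to 39.2 kcal/mol, around a median of 38.3 kcal/mol. As an estimate for a member left out, the median of the others has a mean absolute error of 1.2 kcal/mol; for 76% of the members it lies within two kcal/mol. For this reaction, left out of the count, the card says 38.3 kcal/mol. The barrier that the calculation finds for this reaction is 38.2 kcal/mol. This barrier lies inside the span in which eight of ten of the card's barriers lie. By 0.1 kcal/mol the estimate is too high: a miss smaller than the card's mean error, 1.2 kcal/mol. At the saddle point, the card has C7-C5 between 1.77 Å and 1.89 Å in eight of ten reactions and estimates 1.79 Å; calculated: 1.89 Å; the card has C2-O8 between 2.08 Å and 2.22 Å in eight of ten reactions and estimates 2.18 Å; calculated: 2.06 Å.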